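On seeing the open chain `C[C:2](=[O:5])/[CH:9]=[CH:8]/N` and the ring `C[C:2]1=[CH:9][CH:8](N)[O:5]1`, the forecaster thought of a ring closure that would have to fight the open form all the way. The drawn structures say what has to happen. O5, the carbonyl oxygen, is joined to C2, C2 to C9, and C9 to C8, the carbon that carries the amino group. In the product C8-O5 forms, so a ring of four atoms closes. Within the chain C9-C8 drops to a single bond. C2-C9 rises to a double bond. C2-O5 drops to a single bond. The methyl group stays on C2 throughout, and the amino group stays on C8.

The forecaster reasoned that the amino group would feed electron density through the chain toward the carbonyl group and would steady the open form. It reasoned that this help should vanish on closing, since the amino group would then stand on a saturated ring carbon with nothing left to conjugate with. The methyl group was expected to change next to nothing. From this the forecaster concluded that the closure would cost a great deal of energy and that the barrier should stand high as well. The forecaster argued that a step so costly should pass through a saddle point looking like the product, with the ring almost made. For the new carbon-oxygen contact it expected a distance that would suit such a picture, more compact than a cyclization at an earlier stage would show.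

Now to the optimised saddle point, where the reacting atoms form a ring of four atoms. It carries a single imaginary frequency of 297i cm-1, and it has a C8-O5 distance of 1.95 Å at the transition state. The forecast of 1.95 Å for C8-O5 came out exactly right, which counts as a hit. For scale, the closed ring ends up with a C8-O5 distance of 1.54 Å at the product end of the path.

How far has the bonding come at that point? A word on terms: by bond order is meant the Wiberg bond order in the IAO basis, by charge the IAO charge. The calculation finds C8-O5 with a bond order of 0.43 at the transition state, beside C2-O5 with a bond order of 1.29. In the carbon chain there are C9-C8 with a bond order of 1.08 and C2-C9 with a bond order of 1.55. The charges at the two ends of the new bond can be followed too. O5 starts as O5 with a charge of -0.46 e at the reactant end of the path and becomes O5 with a charge of -0.51 e at the transition state. Its partner starts as C8 with a charge of 0.04 e at the reactant end of the path and becomes C8 with a charge of 0.17 e at the transition state. As for the course of the path, along the path the bonds change in one stage. On the new bond itself, C8-O5 has made 51% of its change in bond order at the transition state. The blind forecast that the transition state would be late does not hold: this is a central transition state.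

That leaves the energies, and here a convention is needed: what follows is electronic energy at B3LYP-D3(BJ)/def2-SVP in the gas phase wherever nothing else is named, with each barrier counted from the minimum at the reactant end of the path. Between open chain and ring the computation yields a reaction energy of 32.3 kcal/mol in electronic energy between the minima at the two ends of the path at B3LYP-D3(BJ)/def2-SVP in the gas phase. The climb to the saddle point is a barrier in electronic energy above the minimum at the reactant end of the path at B3LYP-D3(BJ)/def2-SVP in the gas phase that comes to 37.7 kcal/mol. Against that figure, the blind forecast of 42.0 kcal/mol for the barrier in electronic energy above the minimum at the reactant end of the path at B3LYP-D3(BJ)/def2-SVP in the gas phase came out 4.3 kcal/mol too high.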